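Which way round does this azide join this alkyne, and can the two orientations be told apart?

Both ways start from the same two molecules, the azide `Fc1cccc([N:7]=[N+:3]=[N-:9])c1` and the alkyne `FC(F)C[C:4]#[CH:1]`. Read the labels with care. In the azide, N7 carries the fluorinated benzene ring, N3 is the middle nitrogen and N9 is the terminal one. In the alkyne, C1 is the terminal carbon with its hydrogen, and C4 is the substituted carbon with the difluoroethyl chain. Every atom of both molecules stays in the product, and each product holds a ring of five atoms in which N3 keeps its two nitrogen neighbours. What differs is which nitrogen meets which carbon.

The substituted carbon at substituted nitrogen path is drawn as `Fc1cccc([N:7]=[N+:3]=[N-:9])c1.FC(F)C[C:4]#[CH:1]>>Fc1cccc(-[n:7]2[n:3][n:9][cH:1][c:4]2CC(F)F)c1`. Here N7-C4 and N9-C1 form, and in the product C4 with its chain is bonded directly to N7 with its benzene ring. The substituted carbon at terminal nitrogen path is drawn as `Fc1cccc([N:7]=[N+:3]=[N-:9])c1.FC(F)C[C:4]#[CH:1]>>Fc1cccc(-[n:7]2[n:3][n:9][c:4](CC(F)F)[cH:1]2)c1`. Here N7-C1 and N9-C4 form, and in the product C1 stands between N7 and C4.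

Three questions are open. How far has each pair of new bonds come at its transition state? How high is the barrier of each path? And what, atom by atom, separates the two transition states?

Take the opening question, and one convention with it: charges are IAO charges and bond orders are Wiberg bond orders in the IAO basis, at B3LYP-D3(BJ)/def2-SVP. Follow the substituted carbon at substituted nitrogen path to its transition state, where the reacting atoms form a ring of five atoms. There, N7-C4 stands at 20% of its change in bond order at the transition state of the substituted carbon at substituted nitrogen path, and N9-C1 stands at 25% of its change in bond order. Now put the question to the other path, with N7-C1 and N9-C4 as the bonds to watch. Here, N7-C1 stands at 22% of its change in bond order at the transition state of the substituted carbon at terminal nitrogen path, and N9-C4 stands at 23% of its change in bond order. Setting that pair side by side, at the transition state of the substituted carbon at terminal nitrogen path, N9-C4 and N7-C1 are about equally far along. As for where these saddle points stand, the transition state is early in both paths.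

The second question needs energies, and for these, unless something else is named, barriers are counted from the separated molecules and given in electronic energy, in the gas phase, at ωB97M-V/def2-TZVP//B3LYP-D3(BJ)/def2-SVP. Each path now has its barrier: the barrier in electronic energy above the separated molecules at ωB97M-V/def2-TZVP//B3LYP-D3(BJ)/def2-SVP in the gas phase on the substituted carbon at terminal nitrogen path, 19.8 kcal/mol, and that on the substituted carbon at substituted nitrogen path, 19.7 kcal/mol, are about the same. How far apart are they? The barrier in electronic energy above the separated molecules at ωB97M-V/def2-TZVP//B3LYP-D3(BJ)/def2-SVP in the gas phase of the substituted carbon at substituted nitrogen path and that of the substituted carbon at terminal nitrogen path lie 0.1 kcal/mol apart, which counts as about the same. Can the calculation separate the two paths? The substituted carbon at substituted nitrogen path and the substituted carbon at terminal nitrogen path lie too close to name a winner.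

On to the third question, atom by atom. At N9, the terminal nitrogen of the azide, the charge on N9 at the transition state of the substituted carbon at terminal nitrogen path, -0.16 e, is more negative than that at the transition state of the substituted carbon at substituted nitrogen path, -0.13 e. At N7, the two transition states carry -0.19 e on N7 at the transition state of the substituted carbon at substituted nitrogen path and -0.17 e on N7 at the transition state of the substituted carbon at terminal nitrogen path. The alkyne carbons come next, with -0.21 e on C1 at the transition state of the substituted carbon at substituted nitrogen path and 0.00 e on C4. The other path has -0.17 e on C1 at the transition state of the substituted carbon at terminal nitrogen path and -0.04 e on C4.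

The two products have their own energies: the reaction energy in electronic energy between the separate, relaxed molecules of the two sides at ωB97M-V/def2-TZVP//B3LYP-D3(BJ)/def2-SVP in the gas phase on the substituted carbon at substituted nitrogen path, -70.6 kcal/mol, is higher than that on the substituted carbon at terminal nitrogen path, -73.0 kcal/mol. The two paths also come with a second pair of barriers: the barrier in electronic energy above the separated molecules at B3LYP-D3(BJ)/def2-SVP in the gas phase on the substituted carbon at terminal nitrogen path, 13.7 kcal/mol, and that on the substituted carbon at substituted nitrogen path, 13.8 kcal/mol, are about the same.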